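`c1csc([C:9]#[N+:2][O-:4])c1.COC(=O)[C:7]#[C:1]C(F)(F)F`

We begin with the ring of five reacting atoms at the saddle point, C9, N2, O4, C1 and C7, and we write the whole reaction on the board: `c1csc([C:9]#[N+:2][O-:4])c1.COC(=O)[C:7]#[C:1]C(F)(F)F>>COC(=O)[c:7]1[c:9](-c2cccs2)[n:2][o:4][c:1]1C(F)(F)F`.

As drawn, from left to right, this step is a 1,3-dipolar cycloaddition of a nitrile oxide to an alkyne.

Let us read the left side slowly. The thiophene ring stands on C9, which is joined to N2, and N2 carries O4. In the other molecule, the ester group stands on C7 and the trifluoromethyl group on C1. Two bonds form, C9-C7 and O4-C1.

The saddle point and the minima on both sides were optimised at B3LYP-D3(BJ)/def2-SVP in the gas phase. Every other level we discuss today is a single point on those geometries. How high is the barrier at each of these levels? How far apart do the numbers lie for this one saddle point? And what happens to the reaction energy?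

One convention is needed now: unless the sentence names something else, read every energy as electronic energy at B3LYP-D3(BJ)/def2-SVP in the gas phase and every barrier as measured from the separated molecules.

We take the differences one at a time, and the dispersion term comes up for discussion right away: at B3LYP-D3(BJ)/def2-SVP, in electronic energy, the D3(BJ) dispersion term lowers the barrier, counted from the separated molecules, by 10.2 kcal/mol. Now we change the basis set and remove the dispersion term as well: set against B3LYP-D3(BJ)/def2-SVP, B3LYP/6-31G(d)//B3LYP-D3(BJ)/def2-SVP raises the barrier, counted from the separated molecules, by 8.3 kcal/mol; both barriers are in electronic energy in the gas phase. Next we keep that basis set and write a new name in front of it: set against B3LYP-D3(BJ)/def2-SVP, M06-2X/6-31G(d)//B3LYP-D3(BJ)/def2-SVP raises the barrier, counted from the separated molecules, by 2.7 kcal/mol; both barriers are in electronic energy in the gas phase. The name stays for our next entry, and the basis set changes: set against B3LYP-D3(BJ)/def2-SVP, M06-2X/def2-TZVP//B3LYP-D3(BJ)/def2-SVP raises the barrier, counted from the separated molecules, by 6.8 kcal/mol; both barriers are in electronic energy in the gas phase. Our remaining entry pairs a third name with the basis set and dispersion term of the geometry's own level: set against B3LYP-D3(BJ)/def2-SVP, PBE0-D3(BJ)/def2-SVP//B3LYP-D3(BJ)/def2-SVP moves the barrier, counted from the separated molecules, by 0.4 kcal/mol: the two values count as about the same; both barriers are in electronic energy in the gas phase.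

Now the barriers themselves, in the same order of levels. Our reference entry on the board is a 3.0 kcal/mol barrier at B3LYP-D3(BJ)/def2-SVP in the gas phase, in electronic energy, above the separated molecules. Beside it we write a 13.2 kcal/mol barrier at B3LYP/def2-SVP//B3LYP-D3(BJ)/def2-SVP in the gas phase, in electronic energy, above the separated molecules. The next line carries an 11.3 kcal/mol barrier at B3LYP/6-31G(d)//B3LYP-D3(BJ)/def2-SVP in the gas phase, in electronic energy, above the separated molecules. Under that we put a 5.7 kcal/mol barrier at M06-2X/6-31G(d)//B3LYP-D3(BJ)/def2-SVP in the gas phase, in electronic energy, above the separated molecules. Then comes a 9.8 kcal/mol barrier at M06-2X/def2-TZVP//B3LYP-D3(BJ)/def2-SVP in the gas phase, in electronic energy, above the separated molecules. The column closes with a 3.4 kcal/mol barrier at PBE0-D3(BJ)/def2-SVP//B3LYP-D3(BJ)/def2-SVP in the gas phase, in electronic energy, above the separated molecules.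

We turn to the two ends of the path, with the product on the right of our reaction and the separate molecules on the left. The reference column opens with a -84.9 kcal/mol reaction energy at B3LYP-D3(BJ)/def2-SVP in the gas phase, in electronic energy, between the separate, relaxed molecules of the two sides. Beside it goes a -76.3 kcal/mol reaction energy at B3LYP/def2-SVP//B3LYP-D3(BJ)/def2-SVP in the gas phase, in electronic energy, between the separate, relaxed molecules of the two sides. The next line carries a -79.6 kcal/mol reaction energy at B3LYP/6-31G(d)//B3LYP-D3(BJ)/def2-SVP in the gas phase, in electronic energy, between the separate, relaxed molecules of the two sides. Under that we put a -93.2 kcal/mol reaction energy at M06-2X/6-31G(d)//B3LYP-D3(BJ)/def2-SVP in the gas phase, in electronic energy, between the separate, relaxed molecules of the two sides. Then comes a -83.5 kcal/mol reaction energy at M06-2X/def2-TZVP//B3LYP-D3(BJ)/def2-SVP in the gas phase, in electronic energy, between the separate, relaxed molecules of the two sides. The board ends with a -92.6 kcal/mol reaction energy at PBE0-D3(BJ)/def2-SVP//B3LYP-D3(BJ)/def2-SVP in the gas phase, in electronic energy, between the separate, relaxed molecules of the two sides.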